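I start from the drawing: `COc1ccc([N+:1](=[CH2:8])[CH-:3]/[CH:2]=[CH:7]\[CH3:4])cc1>>COc1ccc([N:1]([CH3:8])/[CH:3]=[CH:2]\[CH:7]=[CH2:4])cc1`. On the left, N1 carries three things: the ring with its methoxy group, the methylene carbon C8 and the carbon C3. N1 holds a formal plus charge and C3 a formal minus charge. N1 and C8 are joined by a double bond. C3 is joined to C2, C2 is double-bonded to C7, and C7 holds the methyl carbon C4. H4 sits on C4. The methoxy group stands para to N1 on the ring, and the ring is drawn alike on both sides of the arrow. On the right, no formal charge remains. C8 has become a methyl carbon on N1, and C3, C2, C7 and C4 make up a diene chain, with N1 on its C3 end.

As drawn, from left to right, this step is a [1,6] shift of hydrogen from a methyl group, cis to the dipole on the far carbon of the vinyl group, to the methylene end of a vinyl azomethine ylide, giving an N-methyl-1-aminodiene.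

Now I name the bond changes. H4 moves from C4 to C8, so H4-C4 breaks and H4-C8 forms. The drawing asks for more. N1-C8 drops to a single bond. C2-C3 rises to a double bond. C7-C2 drops to a single bond. C4-C7 rises to a double bond.

I fix my terms now. Unless something else is named, an energy here is an electronic energy at B3LYP-D3(BJ)/def2-SVP in the gas phase and a barrier is counted from the minimum at the reactant end of the path. For the bonds, by bond order is meant the Wiberg bond order in the IAO basis, by charge the IAO charge.

I keep my eyes on H4 and its two carbons, C4 and C8. Where does H4 stand between them on the climb? In the calculation, 25% into the stretch of the path in which the bonds change, the electronic energy at B3LYP-D3(BJ)/def2-SVP in the gas phase stands at 2.5 kcal/mol above the minimum at the reactant end of the path; H4-C8 is 1.66 Å long (bond order 0.23), H4-C4 is 1.19 Å long (0.71).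

Then I need the top of the climb. Where does the transition state lie? 32% of the stretch of the path in which the bonds change lies before the transition state. Judged by how far the bond changes have come at the transition state, 30% on average (under 40% early, over 60% late), the transition state is early; the per cent of the stretch says where it lies on the way, which is another measure.

I commit to that placing and move to the height. How high is the barrier? The calculation finds a barrier that comes to 2.8 kcal/mol above the minimum at the reactant end of the path, in electronic energy at B3LYP-D3(BJ)/def2-SVP in the gas phase. Beside it stands a barrier that comes to 5.3 kcal/mol above the minimum at the reactant end of the path, in electronic energy at ωB97M-V/def2-TZVP//B3LYP-D3(BJ)/def2-SVP in the gas phase.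

I stay with the same two bonds. On the other side of the transition state, what do H4-C8 and H4-C4 show? Along the path, 49% into the stretch of the path in which the bonds change, the electronic energy at B3LYP-D3(BJ)/def2-SVP in the gas phase stands at 3.7 kcal/mol below the minimum at the reactant end of the path; H4-C8 is 1.27 Å long (bond order 0.66), H4-C4 is 1.52 Å long (0.28).

The point at 49% of that stretch is not the path's end: its energy stands 20.3 kcal/mol above the minimum at the product end of the path. The step as a whole has a reaction energy that comes to -24.0 kcal/mol between the minima at the two ends of the path, in electronic energy at B3LYP-D3(BJ)/def2-SVP in the gas phase.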